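`Oc1ccc(/[CH:2]=[CH:5]\[O:7][CH2:8][CH:9]=[CH2:3])cc1`

Start with the ring of atoms in which the bonds change: C2, C5, O7, C8, C9 and C3. In the reactant `Oc1ccc(/[CH:2]=[CH:5]\[O:7][CH2:8][CH:9]=[CH2:3])cc1` these six atoms are a chain. C2 carries the hydroxyphenyl ring and is doubly bonded to C5, C5 is bonded to O7, O7 to the methylene C8, and C8 to the vinyl pair C9 and C3. What does the product `Oc1ccc([C@@H:2]([CH2:3][CH:9]=[CH2:8])[CH:5]=[O:7])cc1` ask of this chain? C2-C3 forms and O7-C8 breaks. C5-O7 rises to a double bond, the aldehyde, and C8-C9 rises to a double bond as well. C2-C5 drops to a single bond, and C9-C3 drops to a single bond too. At the saddle point the reacting atoms form a ring of six atoms, and the calculation finds it in a boat shape.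

Now you need an energy, and an energy always belongs to some level. Here is the convention for what comes next: unless something else is named, an energy here is an electronic energy at B3LYP-D3(BJ)/def2-SVP in the gas phase, and a barrier is counted from the reactant at its lowest located minimum. The saddle point and the minima on both sides were optimised at B3LYP-D3(BJ)/def2-SVP, and every other level is a single point on those structures.

What remains open? How many kilocalories does the barrier of this one step differ by when you go to each of the other three levels, and in which direction? Take the shifts one level at a time.

Begin with the level that shares its parent name with the geometry's own: set against B3LYP-D3(BJ)/def2-SVP, B3LYP/6-31G(d)//B3LYP-D3(BJ)/def2-SVP raises the barrier, counted from the reactant at its lowest located minimum, by 2.6 kcal/mol, both in electronic energy in the gas phase. Next, with the triple-zeta basis set, set against B3LYP-D3(BJ)/def2-SVP, M06-2X/def2-TZVP//B3LYP-D3(BJ)/def2-SVP raises the barrier, counted from the reactant at its lowest located minimum, by 8.8 kcal/mol, both in electronic energy in the gas phase. And the third one? There, set against B3LYP-D3(BJ)/def2-SVP, ωB97X-D/def2-SVP//B3LYP-D3(BJ)/def2-SVP raises the barrier, counted from the reactant at its lowest located minimum, by 8.1 kcal/mol, both in electronic energy in the gas phase.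

With the shifts in hand, you can look at the barriers themselves, in the same order of levels: with the saddle point and the minima on both sides kept as optimised at B3LYP-D3(BJ)/def2-SVP, the barrier in electronic energy above the reactant at its lowest located minimum in the gas phase comes to 27.7 kcal/mol at B3LYP-D3(BJ)/def2-SVP, 30.3 kcal/mol at B3LYP/6-31G(d), 36.5 kcal/mol at M06-2X/def2-TZVP and 35.8 kcal/mol at ωB97X-D/def2-SVP.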